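The reaction as drawn is `FC(F)(F)[C:6]#[N+:7][S-:3].CO[C@@H](C)[CH:2]=[O:4]>>CO[C@@H](C)[C@@H:2]1[S:3][N:7]=[C:6](C(F)(F)F)[O:4]1`. On the left, C6 carries the trifluoromethyl group and is joined to N7. N7 bears the formal positive charge and is joined in turn to the terminal S3, which bears the formal negative charge. In the other molecule, C2 is the carbonyl carbon: it bears one hydrogen, is double-bonded to O4, and is joined to a stereocentre that carries a methoxy group and a methyl group. The step drawn here, read from left to right, is a 1,3-dipolar cycloaddition of a nitrile sulfide to a carbonyl group. Each molecule brings one end of each new bond: the nitrile sulfide brings C6 and S3, and the carbonyl compound brings O4 and C2. Two bonds form, C6-O4 and S3-C2, and a five-membered ring closes from C2, S3, N7, C6 and O4. The nitrogen-sulfur bond stays in place, so S3 and N7 are neighbours in the ring. C6-N7 is drawn as a triple bond on the left and as a double bond on the right, and O4-C2 drops to a single bond. The formal charges on N7 and S3 are gone in the drawn product, where the trifluoromethyl group remains on C6 and C2 has become a new stereocentre that carries both S3 and O4.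

For the path, energies are given in electronic energy at B3LYP-D3(BJ)/def2-SVP in the gas phase, unless something else is named, and a barrier is counted from the complex of the two partners. Bond orders are Wiberg bond orders in the IAO basis and charges are IAO charges. The pairs of atoms to look at are C6 with O4 and S3 with C2: at 3% of the stretch of the path in which the bonds change the electronic energy at B3LYP-D3(BJ)/def2-SVP in the gas phase is 2.7 kcal/mol above the complex of the two partners, with C6-O4 at 2.43 Å (bond order 0.05), S3-C2 at 2.94 Å (0.09).

Where does the transition state lie? The transition state comes at 42% of the stretch of the path in which the bonds change. The atoms to look at there are again those of C6-O4 and S3-C2: at 42% of the stretch of the path in which the bonds change the electronic energy at B3LYP-D3(BJ)/def2-SVP in the gas phase is 7.8 kcal/mol above the complex of the two partners, with C6-O4 at 1.99 Å (bond order 0.28), S3-C2 at 2.62 Å (0.32).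

How high is the barrier? The transition state carries a 7.8 kcal/mol barrier in electronic energy above the complex of the two partners at B3LYP-D3(BJ)/def2-SVP in the gas phase. Beside it stands an 8.4 kcal/mol barrier in electronic energy above the complex of the two partners at ωB97M-V/def2-TZVP//B3LYP-D3(BJ)/def2-SVP in the gas phase.

How far have the bond changes come at the transition state? Judged by how far the bond changes have come at the transition state, 29% on average (under 40% early, over 60% late), the transition state is early; the per cent of the stretch says where it lies on the way, which is another measure. Along the path the bonds change in one stage.

At 42% of the stretch of the path in which the bonds change the path is not yet at its end: the energy there lies 41.1 kcal/mol above the minimum at the product end of the path. The calculation finds a reaction energy in electronic energy between the minima at the two ends of the path at B3LYP-D3(BJ)/def2-SVP in the gas phase that comes to -33.3 kcal/mol. This step's reaction energy is better taken from ωB97M-V/def2-TZVP, which on the same geometries gives -44.0 kcal/mol.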